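The forecaster could see the drawn structures, the list of bonds that change and the conditions of the calculation; it could see no energy, no length and no bond order. The reactant `C1N[C@H:5]1[C:4](=[O:8])[NH2:9]` is a three-membered ring of two carbons and one nitrogen whose carbon C5 bears the hydrogen H5 and a primary amide group, built from C4, O8 and N9, with H9 on N9. The products are `[H][H]` and `[H]/[N:9]=[C:4]1\[O:8][C@:5]12CN2`. Reading one side against the other, C5-H5 breaks and N9-H9 breaks, while H9-H5 forms as the bond of the departing dihydrogen. O8-C5 forms as well, so a second three-membered ring closes, made of C4, O8 and C5, and C5 becomes the spiro atom shared by both small rings. In the drawing C4-O8 drops to a single bond and N9-C4 rises to a double bond. The reacting atoms H9, H5, C5, C4, O8 and N9 make up a ring of six atoms at the transition state.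

The forecaster reasoned that loss of dihydrogen from a closed-shell molecule would be costly. It argued that two firm bonds to hydrogen should have to be given up before the young bond between the two hydrogens could pay anything back. The forecaster reasoned that a product with two small rings at one carbon and with the stabilisation of the amide group gone would lie high in energy above the reactant. The forecaster concluded that the barrier should be very high. The forecaster inferred that the transition state would come late, that the bond from carbon to hydrogen should be much stretched there, and that the two hydrogens should stand close to their distance in free dihydrogen.

Geometry comes first in the calculation. At the saddle point it gives lengths of 0.85 Å for H9-H5 and 2.21 Å for O8-C5 and 1.91 Å for C5-H5 and 1.67 Å for N9-H9 at the transition state. For reference, it gives C5-H5 at 1.10 Å at the reactant end of the path and N9-H9 at 1.01 Å, and the released dihydrogen has H9-H5 at 0.76 Å at the product end of the path. The saddle point carries a single imaginary frequency of 869i cm-1; in that motion C5-H5 makes up 47% of the stretching of the four forming and breaking bonds in the imaginary mode, and N9-H9 makes up 42% of the stretching of the four forming and breaking bonds in the imaginary mode. How far has each bond changed there? For what comes next, by bond order is meant the Wiberg bond order in the IAO basis, by charge the IAO charge, at B3LYP-D3(BJ)/def2-SVP. The calculation finds that C5-H5 stands at 84% of its change in bond order at the transition state and that N9-H9 stands at 81% of its change in bond order. For the new bond of dihydrogen, H9-H5 stands at 70% of its change in bond order. For the ring closure, O8-C5 stands at 17% of its change in bond order. As to the course of events, the path runs in two stages through a single transition state, with no minimum between them, and along the path C5-H5 changes before O8-C5. The charges tell how the two hydrogens meet: the calculation gives -0.10 e on H5 at the transition state and 0.12 e on H9.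

The energies need a convention: energies are given in electronic energy at ωB97M-V/def2-TZVP//B3LYP-D3(BJ)/def2-SVP in the gas phase, unless something else is named, and a barrier is counted from the minimum at the reactant end of the path. The calculation gives a barrier of 103.6 kcal/mol in electronic energy above the minimum at the reactant end of the path at ωB97M-V/def2-TZVP//B3LYP-D3(BJ)/def2-SVP in the gas phase. For the whole step it gives a reaction energy of 82.7 kcal/mol in electronic energy between the minima at the two ends of the path at ωB97M-V/def2-TZVP//B3LYP-D3(BJ)/def2-SVP in the gas phase.

The guesses can now be taken one at a time. On the height of the saddle point, the blind forecast of 108.0 kcal/mol for the barrier in electronic energy above the minimum at the reactant end of the path at ωB97M-V/def2-TZVP//B3LYP-D3(BJ)/def2-SVP in the gas phase came out 4.4 kcal/mol too high. On its place along the path, the blind forecast that the transition state would be late holds: the transition state is late. On the distance between the two hydrogens, the blind forecast of 0.95 Å for H9-H5 at the transition state came out 0.10 Å too long, which counts as a hit. On the bond from carbon to hydrogen, the forecast of 1.55 Å for C5-H5 came out 0.36 Å too short.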